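`O=[C:9]=[CH:3]Br.C1COC([CH:6]=[O:8])O1`

Look at the drawing with me and start with what sits on the atoms that react. In the ketene, C3 carries a bromine and a hydrogen, and it is double-bonded to C9, which also holds a terminal oxygen. In the aldehyde, O8 is double-bonded to C6, and C6 carries a hydrogen and a ring. That ring has five atoms, two of them oxygen. Here is the step as drawn: `O=[C:9]=[CH:3]Br.C1COC([CH:6]=[O:8])O1>>O=[C:9]1[C@H:3](Br)[C@@H:6](C2OCCO2)[O:8]1`. As drawn, from left to right, this step is a [2+2] cycloaddition of a ketene with a carbonyl compound to a beta-lactone. The new bonds are C3-C6 and C9-O8. C3-C9 drops to a single bond, and so does C6-O8. The ring of the product has four atoms.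

What should you expect from the drawing alone? The forecaster reasoned that O8 would be a weak nucleophile toward C9. The bromine on C3 should make C9 more electrophilic and help somewhat. The forecaster expected the ring on C6 to have no net effect. It concluded that the weak nucleophile would decide the height of the barrier. For the driving force, the forecaster reasoned that turning two pi bonds into two sigma bonds would release energy. The four-membered ring and the lost conjugation of the ketene should trim that gain.

So how high is the barrier? One saddle point can be quoted as several numbers, all of them correct. First the convention: energies are given in electronic energy at ωB97M-V/def2-TZVP//B3LYP-D3(BJ)/def2-SVP in the gas phase, unless something else is named, and a barrier is counted from the separated molecules. On that footing the calculation gives a barrier of 15.7 kcal/mol in electronic energy above the separated molecules at ωB97M-V/def2-TZVP//B3LYP-D3(BJ)/def2-SVP in the gas phase. The blind forecast of 27.0 kcal/mol for the barrier in electronic energy above the separated molecules at ωB97M-V/def2-TZVP//B3LYP-D3(BJ)/def2-SVP in the gas phase was 11.3 kcal/mol too high.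

What happens if you keep the geometries and change the method? With the saddle point and the minima on both sides kept as optimised at B3LYP-D3(BJ)/def2-SVP, the barrier in electronic energy above the separated molecules in the gas phase comes to 11.3 kcal/mol at B3LYP-D3(BJ)/def2-SVP, 9.7 kcal/mol at B3LYP-D3(BJ)/6-31G(d), 15.4 kcal/mol at ωB97X-D/def2-SVP and 15.7 kcal/mol at ωB97M-V/def2-TZVP. Now take two of those swaps one at a time. Set against B3LYP-D3(BJ)/def2-SVP, B3LYP-D3(BJ)/6-31G(d)//B3LYP-D3(BJ)/def2-SVP lowers the barrier, counted from the separated molecules, by 1.6 kcal/mol, both in electronic energy in the gas phase. The second swap reads the other way: set against B3LYP-D3(BJ)/def2-SVP, ωB97X-D/def2-SVP//B3LYP-D3(BJ)/def2-SVP raises the barrier, counted from the separated molecules, by 4.1 kcal/mol, both in electronic energy in the gas phase.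

And what does a surrounding medium do? Begin with one solvent: going from the gas phase to a conductor-like polarizable continuum model of acetonitrile at B3LYP-D3(BJ)/def2-SVP, in electronic energy, raises the barrier, counted from the separated molecules, by 1.6 kcal/mol. Stay with that solvent and switch the model: going from the gas phase to the SMD (solvation model based on density) continuum model of acetonitrile at B3LYP-D3(BJ)/def2-SVP, in electronic energy, moves the barrier, counted from the separated molecules, by 0.6 kcal/mol, which counts as about the same. Now a second solvent: going from the gas phase to a conductor-like polarizable continuum model of toluene at B3LYP-D3(BJ)/def2-SVP, in electronic energy, moves the barrier, counted from the separated molecules, by 0.9 kcal/mol, which counts as about the same. Its other model closes the series: going from the gas phase to the SMD (solvation model based on density) continuum model of toluene at B3LYP-D3(BJ)/def2-SVP, in electronic energy, moves the barrier, counted from the separated molecules, by 0.4 kcal/mol, which counts as about the same.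

Where does the step lead? The calculation finds a -35.2 kcal/mol reaction energy in electronic energy between the minima at the two ends of the path at ωB97M-V/def2-TZVP//B3LYP-D3(BJ)/def2-SVP in the gas phase. The same two ends also carry a -32.0 kcal/mol reaction energy in electronic energy between the minima at the two ends of the path at B3LYP-D3(BJ)/def2-SVP in the gas phase. Next comes a -42.2 kcal/mol reaction energy in electronic energy between the separate, relaxed molecules of the two sides at ωB97M-V/def2-TZVP//B3LYP-D3(BJ)/def2-SVP in the gas phase. The blind forecast of -21.0 kcal/mol for the reaction energy in electronic energy between the separate, relaxed molecules of the two sides at ωB97M-V/def2-TZVP//B3LYP-D3(BJ)/def2-SVP in the gas phase was 21.2 kcal/mol too high.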